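`c1coc([C@H:10]2[C@H:2]3[CH:4]=[CH:6][C@H:1]([CH:5]=[CH:3]3)[CH2:8]2)c1>>[cH:6]1[cH:4][cH:2][cH:3][cH:5][cH:1]1.c1coc([CH:10]=[CH2:8])c1`

`c1coc([C@H:10]2[C@H:2]3[CH:4]=[CH:6][C@H:1]([CH:5]=[CH:3]3)[CH2:8]2)n1>>[cH:6]1[cH:4][cH:2][cH:3][cH:5][cH:1]1.c1coc([CH:10]=[CH2:8])n1`

Taken from left to right as drawn, each of the two reactions is a retro-Diels-Alder loss of an alkene from a bicyclooctadiene to an arene.

The 2-furyl member and the oxazol-2-yl member share one bicyclic core on the left-hand side: the bridgeheads C1 and C2 are joined by three bridges, the double bonds C4-C6 and C5-C3 and the saturated link C8-C10. In both members the right-hand side holds two molecules: benzene, built from C1, C2, C3, C4, C5 and C6, and an alkene made up of C8 and C10 with the ring group on C10. C2-C10 and C1-C8 break. C8-C10 rises to a double bond. C2-C4, C2-C3, C6-C1 and C1-C5 gain double-bond character, and C4-C6 and C5-C3, drawn double on the left-hand side, are ring bonds of benzene on the right-hand side. The one group that is changed is the ring on C10. In the 2-furyl member it is a furan ring, attached at a carbon next to its oxygen. In the oxazol-2-yl member it is an oxazole ring, attached at the carbon between its oxygen and its nitrogen, and that nitrogen stands where the furan ring has a carbon. On the left-hand side this group sits directly on C10, one of the atoms whose bonds change, and on the right-hand side it sits on C10 again.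

The four reaction energies are electronic energies, computed for the gas phase; a difference of 1.0 kcal/mol or less is too close to call; above that, the lower reaction energy is the more negative or less positive one; the same structures, those optimised at B3LYP-D3(BJ)/def2-SVP, are used at both levels; for both members the reaction energy is taken between the separate, relaxed molecules of the two sides, right-hand side less left-hand side.

At B3LYP-D3(BJ)/def2-SVP the reaction energy of the 2-furyl member is -10.2 kcal/mol and that of the oxazol-2-yl member -8.1 kcal/mol: the 2-furyl member is lower in reaction energy by 2.1 kcal/mol.

At B3LYP-D3(BJ)/def2-TZVP the 2-furyl member shows a reaction energy of -16.0 kcal/mol, the oxazol-2-yl member one of -14.3 kcal/mol: a difference of 1.7 kcal/mol, and the 2-furyl member lies lower.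

The oxazol-2-yl member's reaction energy less the 2-furyl member's equals the energy of an exchange on paper, in which the oxazol-2-yl member's reaction runs forwards and the 2-furyl member's backwards.

The 2-furyl member's reaction energy shifts by -5.8 kcal/mol between B3LYP-D3(BJ)/def2-SVP and B3LYP-D3(BJ)/def2-TZVP; the oxazol-2-yl member's shifts by -6.2 kcal/mol; the difference reads +2.1 kcal/mol at B3LYP-D3(BJ)/def2-SVP and +1.7 kcal/mol at B3LYP-D3(BJ)/def2-TZVP and so changes by 0.4 kcal/mol.

The count for this class covers 130 pairs built from 110 reactions: by size, reaction energies shift by 6.1 kcal/mol in the median and differences change by 0.3 kcal/mol; eight in ten differences change by no more than 0.8 kcal/mol; a lower member is named at B3LYP-D3(BJ)/def2-SVP in 70 pairs; at B3LYP-D3(BJ)/def2-TZVP that member stays lower in 58, gives way in none, and the call is too close in 12; this pair was itself counted for the class.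

In the case of one more pair from this class, the difference at B3LYP-D3(BJ)/def2-SVP is kept as the estimate at B3LYP-D3(BJ)/def2-TZVP, with 0.8 kcal/mol either way covering eight cases out of ten; in 58 of the 70 ranked pairs the lower member stays the same; for a single reaction energy the median shift is 6.1 kcal/mol: at least twice a difference's 0.3 kcal/mol; what is measured is the change of level, not the error of either level.

In this pair the difference changes by 0.4 kcal/mol, within the rule's 0.8 kcal/mol; and the 2-furyl member keeps the lower reaction energy from B3LYP-D3(BJ)/def2-SVP to B3LYP-D3(BJ)/def2-TZVP.

How often such an estimate holds was counted on some computed cases of the class; for further cases it may hold less often.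

The reaction energies are better taken from ωB97M-V/def2-TZVP, which on the same geometries gives -3.7 kcal/mol for the 2-furyl member and -2.1 kcal/mol for the oxazol-2-yl member.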